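Which groups sit on the reacting atoms of the step `[CH:6]#[N+:7][CH2-:8].CN(C)[CH:4]=[CH2:9]>>CN(C)[C@@H:4]1[CH2:8][N:7]=[CH:6][CH2:9]1`? As drawn, from left to right, this step is a 1,3-dipolar cycloaddition of a nitrile ylide to an alkene. A dimethylamino group sits on C4 of the alkene, and C9, the other alkene carbon, is a methylene end. In the other reactant, C6 carries one hydrogen and C8 carries two. N7 stands between them with the formal positive charge, and C8 has the formal negative charge.

Which bonds are new on the product side? C6-C9 forms, joining the one-hydrogen end of the ylide to the methylene end of the alkene. C8-C4 forms, joining the other end of the ylide to the amine-bearing alkene carbon.

Which bonds are gone? No bond breaks outright. C9-C4 drops to a single bond. The carbon-nitrogen triple bond of the ylide appears as a carbon-nitrogen double bond on the product side.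

What is the product? It is one neutral molecule with a five-membered ring that holds one nitrogen. C4 is a stereocentre, with the configuration as drawn.

Energies, geometries and harmonic frequencies alike come from B3LYP-D3(BJ)/def2-SVP, gas phase; the two reaction energies told here are taken between the separate, relaxed molecules of the two sides, as the product side's energy less the reactant side's; in this class two molecules become one; free energies are for ideal gases at 298.15 K, each species at 1 atm. This step's reaction energy: -63.4 kcal/mol in electronic energy, -44.0 kcal/mol in free energy; the correction is +19.4 kcal/mol. +14.9 kcal/mol is the entropy term by itself: two freely moving molecules have become one, which trades translation and rotation for vibration; zero-point energy and thermal enthalpy make up the other +4.5 kcal/mol of the correction. Over 22,021 computed steps of every class in which two molecules become one (up to 28 non-hydrogen atoms), the correction has a median of +18.1 kcal/mol, and four in five lie between +16.1 kcal/mol and +19.7 kcal/mol; without a class to go by, the estimate is the electronic reaction energy plus 18.1 kcal/mol, give or take 2.0 kcal/mol. That margin comes from the classes counted, most of them cycloadditions, and does not hold for every class: many steps that join two molecules add only about 15 kcal/mol. Among 262 counted steps of this class the median correction is +19.4 kcal/mol; +18.3 kcal/mol to +20.3 kcal/mol holds four in five; this step's own correction lies inside that range. To estimate the reaction energy in free energy of a further step of this class, add 19.4 kcal/mol to its electronic reaction energy and allow 1.1 kcal/mol, as far as that range reaches from the median; a margin here is on the correction alone, not on the reaction energy's own accuracy. The coarser rule, worked on this step, gives -45.3 kcal/mol where the calculation has -44.0 kcal/mol: 1.3 kcal/mol apart, inside the coarser rule's margin of 2.0 kcal/mol. With the class's median, -63.4 kcal/mol plus 19.4 kcal/mol, the estimate for this step, -44.0 kcal/mol, meets the computed value to the tenth; here the class's rule comes nearer. This step's electronic reaction energy is better taken from ωB97M-V/def2-TZVP, which on the same geometries gives -70.7 kcal/mol.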